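I start with what is drawn. One molecule is `C[N-:2][N+:4]#[C:5]C(F)(F)F`. N2 carries a methyl group and a formal negative charge. N4 sits between N2 and C5 and carries the formal positive charge. C5 bears the trifluoromethyl group. The other molecule is `COC[C:7]#[CH:6]`. C6 is the end of the alkyne and has only a hydrogen. C7 bears the methoxymethyl group.

Now I see which ends join. The product is `COC[c:7]1[c:5](C(F)(F)F)[n:4][n:2](C)[cH:6]1`. C5-C7 is a new bond. N2-C6 is a new bond. That puts the trifluoromethyl group and the methoxymethyl group on neighbouring ring carbons, and the methyl-bearing nitrogen beside the carbon that keeps its hydrogen. The drawn product has a five-membered ring. At the saddle point the reacting atoms N2, N4, C5, C7 and C6 form a ring of five atoms.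

I fix the ground rules next. All structures, the saddle point and the minima on both sides, were optimised at B3LYP-D3(BJ)/def2-SVP. Every other level is a single point on those structures. For the energies, the level is B3LYP-D3(BJ)/def2-SVP in the gas phase and the energies are given in electronic energy, unless something else is named; a barrier is counted from the separated molecules.

How high is the barrier at the level of the optimisation? How far does the number differ at each of the other levels? I leave both open and go through the values.

The optimisation level yields a barrier of 2.4 kcal/mol in electronic energy above the separated molecules at B3LYP-D3(BJ)/def2-SVP in the gas phase. Next in my order is the same name without its added term, and there I find a barrier of 8.5 kcal/mol in electronic energy above the separated molecules at B3LYP/def2-SVP//B3LYP-D3(BJ)/def2-SVP in the gas phase. Then I take a barrier of 6.8 kcal/mol in electronic energy above the separated molecules at M06-2X/6-311+G(d,p)//B3LYP-D3(BJ)/def2-SVP in the gas phase. The remaining level returns a barrier of 2.3 kcal/mol in electronic energy above the separated molecules at PBE0-D3(BJ)/def2-SVP//B3LYP-D3(BJ)/def2-SVP in the gas phase.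

The reaction energies get their own pass. The calculation gives a -118.2 kcal/mol reaction energy in electronic energy between the separate, relaxed molecules of the two sides at B3LYP-D3(BJ)/def2-SVP in the gas phase. Beside it stands a -111.1 kcal/mol reaction energy in electronic energy between the separate, relaxed molecules of the two sides at B3LYP/def2-SVP//B3LYP-D3(BJ)/def2-SVP in the gas phase. Then comes a -118.2 kcal/mol reaction energy in electronic energy between the separate, relaxed molecules of the two sides at M06-2X/6-311+G(d,p)//B3LYP-D3(BJ)/def2-SVP in the gas phase. The list closes with a -129.3 kcal/mol reaction energy in electronic energy between the separate, relaxed molecules of the two sides at PBE0-D3(BJ)/def2-SVP//B3LYP-D3(BJ)/def2-SVP in the gas phase.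

Now the shifts, same order. Going from B3LYP-D3(BJ)/def2-SVP to B3LYP/def2-SVP//B3LYP-D3(BJ)/def2-SVP, in electronic energy in the gas phase, raises the barrier, counted from the separated molecules, by 6.1 kcal/mol. Going from B3LYP-D3(BJ)/def2-SVP to M06-2X/6-311+G(d,p)//B3LYP-D3(BJ)/def2-SVP, in electronic energy in the gas phase, raises the barrier, counted from the separated molecules, by 4.4 kcal/mol. Going from B3LYP-D3(BJ)/def2-SVP to PBE0-D3(BJ)/def2-SVP//B3LYP-D3(BJ)/def2-SVP, in electronic energy in the gas phase, moves the barrier, counted from the separated molecules, by 0.1 kcal/mol, which counts as about the same.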